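Methyl, trifluoroacetyl and methoxy groups stand on or next to the reacting atoms of the two molecules in `C/[N:8]=[N+:3](\C)[N-:2]C(=O)C(F)(F)F.CO[C:6](C)=[CH2:4]>>CO[C@@:6]1(C)[N:2](C(=O)C(F)(F)F)[N:3](C)[N:8](C)[CH2:4]1`. As drawn, from left to right, this step is a 1,3-dipolar cycloaddition of an azimine to an alkene. One molecule, `C/[N:8]=[N+:3](\C)[N-:2]C(=O)C(F)(F)F`, is built on a chain of three nitrogen atoms, N8, N3 and N2. N8 carries a methyl group and is drawn double-bonded to N3, which carries another methyl group and the formal positive charge. N2 carries the formal negative charge and the trifluoroacetyl group, bonded through its carbonyl carbon. The other molecule, `CO[C:6](C)=[CH2:4]`, is an enol ether: C6 bears the methoxy group and a methyl group and is double-bonded to C4, a terminal methylene carbon. Two bonds form: N8-C4 joins the nitrogen end bearing the methyl group to the methylene carbon, and N2-C6 joins the nitrogen end bearing the trifluoroacetyl group to the carbon bearing the methoxy group. C4-C6 drops to a single bond, and N8-N3 drops to a single bond. The product, `CO[C@@:6]1(C)[N:2](C(=O)C(F)(F)F)[N:3](C)[N:8](C)[CH2:4]1`, is a saturated five-membered ring of C6, N2, N3, N8 and C4, with no formal charge on any atom; C6 is a stereocentre, drawn with one configuration. At the saddle point the reacting atoms form a ring of five atoms, and the shape is exo, with methyl as the reference group. The zero of every barrier is the separated molecules; a solvent model enters by single points alone, on the geometries optimised in the gas phase; the level is B3LYP-D3(BJ)/def2-SVP throughout, and the kind of energy is electronic. From a conductor-like polarizable continuum model of acetonitrile to the SMD (solvation model based on density) continuum model of acetonitrile this step's barrier goes from 9.1 kcal/mol to 8.2 kcal/mol, a shift of -0.9 kcal/mol with the change of model. Among the steps counted for the class, 224 in all, a median shift of -0.7 kcal/mol is found, and a span of -1.2 kcal/mol to -0.3 kcal/mol for eight of ten; this step, itself counted, lies within that span. Turning to a further step of this class, take 0.7 kcal/mol off its barrier in the conductor-like model of acetonitrile to estimate the one in the SMD model of acetonitrile; the margin on that is 0.5 kcal/mol, the span's greatest distance from the median; what the margin covers is the shift's spread among the counted steps, not a model's error; more than half of the median shift is margin here (0.5 kcal/mol of 0.7 kcal/mol): the direction carries to a further step, the size much less so. For the step at hand, 9.1 kcal/mol less 0.7 kcal/mol gives 8.4 kcal/mol; the barrier computed in the SMD model of acetonitrile is 8.2 kcal/mol, and that leaves 0.2 kcal/mol, inside the margin; with nothing taken off the gap would be 0.9 kcal/mol. On the same geometries the more reliable ωB97M-V/def2-TZVP puts this step's gas-phase barrier 8.9 kcal/mol higher than B3LYP-D3(BJ)/def2-SVP does.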